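`O=c1o[cH:8][cH:2][c:6](-c2ccccc2)[cH:9]1.FC(F)(F)[C:5]#[CH:4]>>O=C1O[C@@H:8]2[CH:2]=[C:6](c3ccccc3)[C@H:9]1[C:5](C(F)(F)F)=[CH:4]2`

`O=c1o[cH:8][cH:2][c:6](-c2ccccc2)[cH:9]1.Cl[C:5]#[CH:4]>>O=C1O[C@H:8]2[CH:2]=[C:6](c3ccccc3)[C@@H:9]1[C:5](Cl)=[CH:4]2`

Taken from left to right as drawn, the one reaction is a Diels-Alder reaction of a 2-pyrone with an alkyne and so is the other.

One change separates the two structures: the trifluoromethyl group of the trifluoromethyl member is a chloro group in the chloro member, on C5 in both. Left-hand side, each member: the same pyrone, a six-membered ring made of the ring oxygen, the carbonyl carbon, C9, C6, C2 and C8, plus a two-carbon alkyne, with C5 carrying the group and C4 carrying a hydrogen. Right-hand side, each member: one molecule, a bicycle with C8 and C9 as bridgeheads, joined by three two-atom bridges: C2 and C6, C4 and C5, and the ring oxygen with the carbonyl carbon.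

New on the right in both members: C9-C5 and C8-C4, two bonds that form, each tying an alkyne carbon to a pyrone carbon. Every pair of atoms bonded on the left stays bonded on the right. Reading the pyrone with alternating double bonds, C9-C6 and C2-C8 each drop to a single bond and C6-C2 rises to a double bond. C5-C4, triple on the left, is a double bond on the right.

Now the changed group. It sits directly on C5, an atom whose bonds change, on both sides. On the left, C5 is one end of the triple bond. On the right, C5 is bonded to the bridgehead C9 and double-bonded to C4.

A difference of 1.0 kcal/mol or less is too close to call; above that, the lower reaction energy is the more negative or less positive one; at neither level is a structure relaxed again: reactants and products stand as optimised at B3LYP-D3(BJ)/def2-SVP; for both members the reaction energy is taken between the separate, relaxed molecules of the two sides, right-hand side less left-hand side; neither the kind of energy nor the medium changes: each number is an electronic reaction energy in the gas phase.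

The reaction energies at M06-2X/def2-TZVP are -41.8 kcal/mol (the trifluoromethyl member) and -40.5 kcal/mol (the chloro member): the trifluoromethyl member is lower in reaction energy by 1.3 kcal/mol.

The trifluoromethyl member has a reaction energy of -46.4 kcal/mol at ωB97M-V/def2-TZVP, the chloro member one of -45.8 kcal/mol, 0.6 kcal/mol from each other: no lower member is named.

On paper, the chloro member's reaction forwards and the trifluoromethyl member's backwards add up to an exchange, whose energy is the chloro member's reaction energy less the trifluoromethyl member's.

Between M06-2X/def2-TZVP and ωB97M-V/def2-TZVP the shifts in reaction energy are -4.6 kcal/mol for the trifluoromethyl member, -5.3 kcal/mol for the chloro member; the difference between the two changes by 0.7 kcal/mol, from +1.3 kcal/mol to +0.6 kcal/mol.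

From 315 reactions of this class 533 pairs were formed and counted: the median shift of a reaction energy is 4.8 kcal/mol in size, the median change of a difference 0.5 kcal/mol; eight in ten differences change by 0.8 kcal/mol or less; 421 pairs can be ranked at M06-2X/def2-TZVP, and at ωB97M-V/def2-TZVP the ranking is unchanged in 389, reversed in none and lost, as too close, in 32; this pair is part of that count.

In the case of one more pair from this class, take the difference at ωB97M-V/def2-TZVP to be its value at M06-2X/def2-TZVP: within 0.8 kcal/mol of that value eight times out of ten; in 389 of the 421 ranked pairs the lower member stays the same; for a single reaction energy the median shift is 4.8 kcal/mol, two times the difference's 0.5 kcal/mol or more; what is measured is the change of level, not the error of either level.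

The rule, applied to this pair, misses by 0.7 kcal/mol, within the 0.8 kcal/mol allowed; the trifluoromethyl member lies lower at M06-2X/def2-TZVP, while at ωB97M-V/def2-TZVP no lower member can be named.

How often such an estimate holds was counted on some computed cases of the class; for further cases it may hold less often.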